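The forecaster reasoned at first sight of the two structures that a ring and a carbonyl group would have to meet. Before that thought goes further, what does the drawing itself say? The step as drawn is `Br[c:8]1o[cH:1][cH:6][cH:2]1.FC[CH:3]=[O:7]>>FC[C@@H:3]1[C@H:1]2O[C@:8](Br)([CH:2]=[CH:6]2)[O:7]1`. The step drawn here, read from left to right, is a hetero-Diels-Alder reaction of a diene with a heterodienophile. Partner A is `Br[c:8]1[cH:2][cH:6][cH:1]o1`, which bears C1, C2, C6 and C8, and partner B is `[O:7]=[CH:3]CF`, which bears C3 and O7. C8 carries the bromine, C1 carries a hydrogen, and the ring oxygen joins these two carbons. C3 is the carbonyl carbon, and it carries the fluoromethyl group. Two bonds form, C1-C3 and C8-O7. C3-O7 drops to a single bond, C1-C6 and C2-C8 each drop to a single bond, and C6-C2 rises to a double bond.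

Three questions stand open at this point: what the climb costs, how long the two new contacts are at the top, and where on the path that top lies. Start with the cost. The forecaster reasoned that partner A would be a reluctant diene, since its ring would lose its stabilisation on the way to the transition state. The forecaster judged partner B a weak two-atom partner without a Lewis acid. The forecaster expected the price of bringing two molecules together to come on top of both. What about the contacts? The forecaster reasoned that the ring would attack through C1 at the carbonyl carbon, so that C1-C3 should be the shorter of the two. C8-O7 should stay the longer one, because the forecaster pictured the oxygen as the nucleophilic end of the carbonyl. And the place on the path? The forecaster inferred that the transition state should be late, because the ring would have to be substantially disrupted.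

Now the cost, and what it is counted against. Unless the sentence names something else, read every energy as free energy (harmonic, 1 M) at ωB97M-V/def2-TZVP on geometries from B3LYP-D3(BJ)/def2-SVP in the gas phase and every barrier as measured from the separated molecules. The calculation gives a barrier of 34.6 kcal/mol at ωB97M-V/def2-TZVP//B3LYP-D3(BJ)/def2-SVP in the gas phase, in free energy (harmonic, 1 M), above the separated molecules. The blind forecast of 33.0 kcal/mol for the barrier in free energy (harmonic, 1 M) above the separated molecules at ωB97M-V/def2-TZVP//B3LYP-D3(BJ)/def2-SVP in the gas phase proved 1.6 kcal/mol too low, which counts as a hit. Beside the barrier stands a 13.7 kcal/mol reaction energy at ωB97M-V/def2-TZVP//B3LYP-D3(BJ)/def2-SVP in the gas phase, in free energy (harmonic, 1 M), between the separate, relaxed molecules of the two sides. Does the path pause anywhere on the way up? The path runs in one stage.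

How long are the contacts, then? Take C1-C3: the computed path has a C1-C3 distance of 1.57 Å at the product end of the path and a C1-C3 distance of 1.83 Å at the transition state. The forecast of 2.05 Å for C1-C3 proved 0.22 Å too long. For C8-O7 the same path has a C8-O7 distance of 1.44 Å at the product end of the path and a C8-O7 distance of 2.04 Å at the transition state. The forecast of 2.45 Å for C8-O7 proved 0.41 Å too long.

Distances need a companion measure, and the electrons have to be counted as well. The charges are IAO charges and the bond orders are of Wiberg's kind, in the IAO basis, at B3LYP-D3(BJ)/def2-SVP. What has become of the old bonds at the top of the climb? Inside the ring the calculation has a bond order of 1.62 for C6-C2 at the transition state, a bond order of 1.18 for C1-C6 and a bond order of 1.22 for C2-C8. The carbonyl shows a bond order of 1.33 for C3-O7.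

Does charge cross between the molecules, and in which direction? Partner A has given up 0.31 e of charge at the transition state. The carbonyl atoms can be checked one at a time: O7 has a charge of -0.36 e on O7 at the reactant end of the path and a charge of -0.50 e on O7 at the transition state, and C3 has a charge of 0.25 e on C3 at the reactant end of the path and a charge of 0.12 e on C3 at the transition state. Which pair of frontier orbitals lies closer? The gap from the HOMO of partner A to the LUMO of partner B at B3LYP-D3(BJ)/def2-SVP, 5.0 eV, is smaller than the gap from the HOMO of partner B to the LUMO of partner A at B3LYP-D3(BJ)/def2-SVP, 7.4 eV.

That leaves the last of the three questions, and it needs the new bonds themselves. The bond order of C1-C3 at the transition state, 0.61, is larger than that of C8-O7, 0.34. C1-C3 has made 65% of its change in bond order at the transition state, and C8-O7 has made 37% of its change in bond order. The two forming bonds have made 51% of their change in bond order on average, and the calculation gives a synchronicity of 0.73 at the transition state. The blind forecast that the transition state would be late does not hold: the transition state is central.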